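Which bonds have to be made and broken in `CC(=O)O[c:2]1nc[cH:6][n:3][n:5]1.COB(OC)[C:9]#[CH:1]>>COB(OC)[c:9]1[cH:6]cn[c:2](OC(C)=O)[cH:1]1.[N:3]#[N:5]`? C2-C1 and C6-C9 have to form, and C2-N5 and N3-C6 have to break. The step drawn here, read from left to right, is a Diels-Alder reaction of a triazine or pyridazine with an alkyne in which dinitrogen leaves in the same kinetic step. From the saddle point the path followed at this level leads down to the aromatic ring and dinitrogen and passes the bicyclic adduct's geometry without stopping at a minimum.

What does the ring bring to these bonds? `CC(=O)O[c:2]1nc[cH:6][n:3][n:5]1` is a six-membered ring of three nitrogen and three carbon atoms. N3 and N5 are bonded to each other inside it. C2 stands between N5 and the unlabelled ring nitrogen, and it carries an acetoxy group through its oxygen. C6 stands between N3 and the unlabelled ring carbon, and it carries a hydrogen.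

What does the other partner bring? `COB(OC)[C:9]#[CH:1]` is a terminal alkyne with a triple bond between C1 and C9. C1 carries a hydrogen. C9 carries a boron atom, and that boron holds two methoxy groups.

What is new in the products? `COB(OC)[c:9]1[cH:6]cn[c:2](OC(C)=O)[cH:1]1` has a six-membered pyridine ring, closed by the new bonds C2-C1 and C6-C9, and the unlabelled nitrogen is its only ring nitrogen. C2 now has C1 as a ring neighbour beside that nitrogen, and its acetoxy group sits next to the hydrogen on C1. C9, with its boron, now has C6 as a ring neighbour. C1-C9 is a ring bond of the pyridine. N3 and N5 come away as `N#N`, joined by a triple bond.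

The geometries come from B3LYP-D3(BJ)/def2-SVP; the barriers, electronic energies in the gas phase, count from the separated molecules. The barrier of this step: 27.2 kcal/mol at B3LYP/def2-SVP; 16.9 kcal/mol at B3LYP-D3(BJ)/def2-SVP; the move, -10.3 kcal/mol. The median move among 296 steps of its class computed alike is -10.0 kcal/mol; eight of ten moves range from -11.9 kcal/mol to -8.5 kcal/mol: this step lies inside that span. The class's median added to the barrier at B3LYP/def2-SVP estimates the barrier at B3LYP-D3(BJ)/def2-SVP for a next step computed alike, 1.9 kcal/mol being the allowance: of the steps counted, eight of ten or more bear that out. By themselves this step's two barriers differ by 10.3 kcal/mol; with the median added the sum reads 17.2 kcal/mol and misses by 0.3 kcal/mol: within the allowance. None of the 296 steps counted is this step.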